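Note to self on this one. The forecaster had the drawn structures, the bonds that change, the level, the medium and what was asked. It had no number from the calculation: no length, no energy, no bond order. The reaction it was looking at, as drawn: `C[c:8]1[n:5][n:4][cH:1][n:3][n:2]1.Br[C:6]#[CH:11]>>C[C@:8]12[N:5]=[N:4][C@H:1]([N:3]=[N:2]1)[C:6](Br)=[CH:11]2`.

As drawn, from left to right, this step is a Diels-Alder reaction of an azine with an alkyne.

Partner A is `C[c:8]1[n:5][n:4][cH:1][n:3][n:2]1`, which bears C1, N2, N3, N4, N5 and C8, and partner B is `[CH:11]#[C:6]Br`, which bears C6 and C11. Partner A is a six-membered ring of four nitrogens and two carbons. Those two carbons stand opposite each other, C8 with the methyl group and C1 with a hydrogen. Partner B has bromine on C6 and hydrogen on C11. Two bonds form, C8-C11 and C1-C6. In the product N2-N3 and N5-N4 are drawn as double bonds, and C11-C6 is drawn as a double bond where partner B had a triple bond.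

The forecaster thought that the ring with its four nitrogens would be a good electron acceptor. It reasoned that the barrier would depend mainly on how willing the alkyne was to give electron density and on how much the ring had to pucker. The forecaster judged an alkyne a poorer partner than an alkene, because its triple bond would be stiffer and the forming ring would have to bend the linear axes at both carbons. The forecaster expected the bromine to help a little by polarising the triple bond, and it thought the methyl group on C8 would slightly dull the acceptor ring. The forecaster concluded that all this would come to one free-energy barrier above the separated molecules, with the entropy of bringing two molecules together as a large part of it.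

For the geometry, the forecaster reasoned that neither forming bond would run far ahead, since both partners should be symmetric enough. The forecaster thought that C1-C6 should be somewhat shorter than C8-C11, because that end of the ring should be more accessible and more electrophilic. The methyl group was thought to hold C8-C11 back a bit. The forecaster expected the alkyne to be only slightly bent, and it pictured the transition state as sitting midway along the path.

Geometry comes first. The optimised structure has C8-C11 at 2.19 Å at the transition state. The forecast of 2.32 Å for C8-C11 proved 0.13 Å too long, which counts as a hit. On the other side of the ring the structure has C1-C6 at 2.23 Å. The forecast of 2.22 Å for C1-C6 proved 0.01 Å too short, which counts as a hit. The path runs on to C8-C11 at 1.49 Å at the product end of the path and C1-C6 at 1.48 Å.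

Charges are IAO charges and bond orders are Wiberg bond orders in the IAO basis, at B3LYP-D3(BJ)/def2-SVP. How far have the two new contacts come? They carry a bond order of 0.31 for C8-C11 at the transition state and a bond order of 0.29 for C1-C6. In terms of progress, C8-C11 has made 30% of its change in bond order, and C1-C6 has made 28% of its change in bond order. The two forming bonds have made 29% of their change in bond order on average. For the pair the calculation has a synchronicity of 0.97 at the transition state. C8-C11 and C1-C6 are about equally far along at the transition state. The blind forecast that the transition state would be central does not hold: the saddle point is early.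

Now the rest of the ring. The two nitrogen pairs stand with a bond order of 1.58 for N2-N3 at the transition state and a bond order of 1.59 for N5-N4. Around C8 the ring has a bond order of 1.24 for C8-N2 and a bond order of 1.24 for C8-N5. Around C1 it has a bond order of 1.27 for N3-C1 and a bond order of 1.27 for N4-C1. The alkyne bond of partner B stands with a bond order of 2.47 for C11-C6. Along the path the bonds change in one stage, and along the path C8-C11 and C1-C6 change together.

Next, the frontier orbitals of the two partners. Partner A has the HOMO of partner A at -6.5 eV at B3LYP-D3(BJ)/def2-SVP and the LUMO of partner A at -3.0 eV at B3LYP-D3(BJ)/def2-SVP. Partner B has the HOMO of partner B at -7.4 eV at B3LYP-D3(BJ)/def2-SVP and the LUMO of partner B at 0.0 eV at B3LYP-D3(BJ)/def2-SVP. Across the pair, the gap from the HOMO of partner A to the LUMO of partner B at B3LYP-D3(BJ)/def2-SVP, 6.5 eV, is larger than the gap from the HOMO of partner B to the LUMO of partner A at B3LYP-D3(BJ)/def2-SVP, 4.4 eV.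

On to the energies. Energies are given in free energy (low modes after Grimme, 1 atm) at ωB97M-V/def2-TZVP//B3LYP-D3(BJ)/def2-SVP in the gas phase and a barrier is counted from the separated molecules, unless something else is named. Over the whole step the calculation has a -28.7 kcal/mol reaction energy in free energy (low modes after Grimme, 1 atm) between the separate, relaxed molecules of the two sides at ωB97M-V/def2-TZVP//B3LYP-D3(BJ)/def2-SVP in the gas phase. The height of the climb comes last. Keeping the structures of the saddle point and of the minima on both sides as B3LYP-D3(BJ)/def2-SVP gave them, the barrier in free energy (low modes after Grimme, 1 atm) above the separated molecules in the gas phase is 28.1 kcal/mol at B3LYP-D3(BJ)/def2-SVP, 29.4 kcal/mol at M06-2X/6-31G(d), 32.4 kcal/mol at M06-2X/def2-TZVP, 25.8 kcal/mol at PBE0-D3(BJ)/def2-SVP and 32.1 kcal/mol at ωB97M-V/def2-TZVP. The blind forecast of 28.0 kcal/mol for the barrier in free energy (low modes after Grimme, 1 atm) above the separated molecules at ωB97M-V/def2-TZVP//B3LYP-D3(BJ)/def2-SVP in the gas phase proved 4.1 kcal/mol too low.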